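What changes when `Clc1cccc([C:2]#[N+:9][O-:5])c1.COC(=O)[C:4]#[C:8]C(F)(F)F>>COC(=O)[c:4]1[c:2](-c2cccc(Cl)c2)[n:9][o:5][c:8]1C(F)(F)F` runs, and how far does the barrier of this step depend on the way it is calculated?

Begin with the groups on the reacting atoms, reading them off the drawing. In `Clc1cccc([C:2]#[N+:9][O-:5])c1`, C2 carries a phenyl ring with a chlorine at a meta position, and a triple bond joins C2 to N9, which bears the formal positive charge. N9 is bonded in turn to O5, the end of the chain, which bears the formal negative charge. In `COC(=O)[C:4]#[C:8]C(F)(F)F`, C4 and C8 are the two ends of a triple bond, and neither carries a hydrogen. C4 bears a methyl ester group, attached through its carbonyl carbon, and C8 bears a trifluoromethyl group.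

As drawn, from left to right, this step is a 1,3-dipolar cycloaddition of a nitrile oxide to an alkyne.

Now pair up the ends. Two bonds form: C2-C4 joins the carbon of the nitrile oxide to the alkyne carbon bearing the ester group, and O5-C8 joins the oxygen to the alkyne carbon bearing the trifluoromethyl group. These new bonds close a five-membered ring in `COC(=O)[c:4]1[c:2](-c2cccc(Cl)c2)[n:9][o:5][c:8]1C(F)(F)F`, where O5 links N9 and C8. C2-N9 and C4-C8, triple in the reactants, are now bonds of that ring, and the formal charges on N9 and O5 are gone. The ring bears the chlorophenyl group on C2, the ester group on C4 and the trifluoromethyl group on C8.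

On geometries from B3LYP-D3(BJ)/def2-SVP throughout: electronic energies in the gas phase, with barriers from the separated molecules. -3.7 kcal/mol: by so much this step's barrier moves from M06-2X/def2-TZVP, 11.2 kcal/mol, to ωB97M-V/def2-TZVP, 7.5 kcal/mol. Its class, 138 steps computed alike, has a median of -3.0 kcal/mol for that change, with eight of ten from -3.8 kcal/mol to -1.6 kcal/mol: this step lies inside that span. The barrier at ωB97M-V/def2-TZVP of a next step computed alike is estimated by its barrier at M06-2X/def2-TZVP with the class's median added, give or take 1.4 kcal/mol: in the class itself that held for eight of ten or more of the steps. This step's own barriers, 11.2 kcal/mol at M06-2X/def2-TZVP and 7.5 kcal/mol at ωB97M-V/def2-TZVP, differ by 3.7 kcal/mol; with the median added the sum reads 8.2 kcal/mol and misses by 0.7 kcal/mol: within the allowance. This step belongs to the 138 steps counted.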